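Let us put the step on the board: `CC(C)C[C:6](=[O:1])[CH:3]=[C:7]=[O:9].CO[C:4]#[CH:2]>>CO[c:4]1[o:1][c:6](CC(C)C)[cH:3][c:7](=[O:9])[cH:2]1`. Two bonds have to be made, O1-C4 and C7-C2, and nothing in the drawing breaks outright. O1 is the ketone oxygen on C6, and C6 also carries the branched alkyl chain. C7 is the ketene carbon, with O9 attached to it. On the other molecule, C4 bears the methoxy group and C2 is the terminal alkyne carbon. The drawing also rearranges the bonds between these atoms: C6-C3 rises to a double bond, O1-C6 drops to a single bond, C3-C7 drops to a single bond, and C2-C4 drops from a triple to a double bond. We can trace the new ring in the product: O1, C4, C2, C7, C3, C6, and back to O1.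

As drawn, from left to right, this step is a [4+2] cycloaddition of an alpha-oxoketene with an alkyne to a 4H-pyran-4-one.

Now, what do we mean when we ask how high this step is? From which zero do we count, in which kind of energy, with which functional, in which medium? And how far does the number move when we vary one of these?

We fix one convention to begin with: barriers are counted from the separated molecules; unless something else is named they are given in electronic energy, in the gas phase, at ωB97M-V/def2-TZVP//B3LYP-D3(BJ)/def2-SVP. For our saddle point, the calculation finds a barrier of 10.5 kcal/mol in electronic energy above the separated molecules at ωB97M-V/def2-TZVP//B3LYP-D3(BJ)/def2-SVP in the gas phase.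

That is our starting number. Let us keep the structures as they stand and vary the level alone. With the saddle point and the minima on both sides kept as optimised at B3LYP-D3(BJ)/def2-SVP, the barrier in electronic energy above the separated molecules in the gas phase comes to 3.4 kcal/mol at B3LYP-D3(BJ)/def2-SVP, 2.4 kcal/mol at B3LYP-D3(BJ)/6-31G(d), 6.6 kcal/mol at PBE0-D3(BJ)/def2-TZVP, 10.0 kcal/mol at ωB97X-D/6-311+G(d,p) and 10.5 kcal/mol at ωB97M-V/def2-TZVP.

Now we take each of two levels against the level of the geometry itself. For the first of the pair, in electronic energy in the gas phase, the change from B3LYP-D3(BJ)/def2-SVP to PBE0-D3(BJ)/def2-TZVP//B3LYP-D3(BJ)/def2-SVP raises the barrier, counted from the separated molecules, by 3.2 kcal/mol. For the second, in electronic energy in the gas phase, the change from B3LYP-D3(BJ)/def2-SVP to ωB97X-D/6-311+G(d,p)//B3LYP-D3(BJ)/def2-SVP raises the barrier, counted from the separated molecules, by 6.6 kcal/mol.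

Last on the board is what surrounds the molecules, and we take it in two pairs. Going from the gas phase to a conductor-like polarizable continuum model of acetonitrile at B3LYP-D3(BJ)/def2-SVP, in electronic energy, raises the barrier, counted from the separated molecules, by 3.1 kcal/mol, and going from the gas phase to the SMD (solvation model based on density) continuum model of acetonitrile at B3LYP-D3(BJ)/def2-SVP, in electronic energy, raises the barrier, counted from the separated molecules, by 2.9 kcal/mol.

The second pair goes beside the first. Going from the gas phase to a conductor-like polarizable continuum model of toluene at B3LYP-D3(BJ)/def2-SVP, in electronic energy, raises the barrier, counted from the separated molecules, by 1.7 kcal/mol, and going from the gas phase to the SMD (solvation model based on density) continuum model of toluene at B3LYP-D3(BJ)/def2-SVP, in electronic energy, raises the barrier, counted from the separated molecules, by 1.6 kcal/mol.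

Where does the step lead, once the ring is closed? We write down a reaction energy in electronic energy between the minima at the two ends of the path at B3LYP-D3(BJ)/def2-SVP in the gas phase that comes to -68.4 kcal/mol. The calculation adds a reaction energy in electronic energy between the minima at the two ends of the path at ωB97M-V/def2-TZVP//B3LYP-D3(BJ)/def2-SVP in the gas phase that comes to -65.1 kcal/mol.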